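`O=C1CC[N+:7](=[CH2:6])[N-:9]1.CC(C)O[CH:1]=[CH2:2]>>CC(C)O[C@@H:1]1[CH2:6][N:7]2CCC(=O)[N:9]2[CH2:2]1`

`O=C1CC[N+:7](=[CH2:6])[N-:9]1.CCC[CH:1]=[CH2:2]>>CCC[C@H:1]1[CH2:6][N:7]2CCC(=O)[N:9]2[CH2:2]1`

Each of the two reactions drawn here, read from left to right, is a 1,3-dipolar cycloaddition of an azomethine imine to an alkene.

The single change between the two structures is the group on C1: the isopropoxy member carries an isopropoxy group there, bound through its oxygen, and the propyl member carries a propyl group, bound through carbon. C1 is an alkene carbon that gains a bond in the reaction, which places the changed group directly on a reacting atom. The other alkene carbon, C2, is a methylene end in both members. The azomethine imine is the same in both members and is built on a five-membered ring with two adjacent nitrogens and a carbonyl group. N7 bears the positive formal charge and a double bond to the methylene carbon C6; N9 bears the negative formal charge and is bonded to the carbonyl carbon. Two bonds form, C6-C1 and N9-C2. C6-N7 drops to a single bond, C1-C2 drops to a single bond, and no pair of bonded atoms comes apart. Each product is a neutral bicycle of two five-membered rings sharing a nitrogen-nitrogen bond. The group stands on C1, which lies between C6 and C2 in the new ring.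

Both members' barriers are counted from the separated molecules; the level and the medium stay the same throughout: B3LYP-D3(BJ)/def2-SVP, in the gas phase; no lower barrier is named where the two lie within 1.0 kcal/mol; the geometries come from B3LYP-D3(BJ)/def2-SVP for both kinds of energy, the harmonic frequencies from the same level; 298.15 K and 1 atm, ideal gas, are the conditions of the free energies; the free energy, unlike the electronic energy, counts that two separate molecules give up free motion to reach one saddle point. The members are compared by their endo transition states, and the exo ones are left out. In electronic energy the barrier is 9.5 kcal/mol for the isopropoxy member and 7.2 kcal/mol for the propyl member: the two lie 2.3 kcal/mol apart, and the propyl member has the lower barrier. The barriers in free energy are 23.5 kcal/mol for the isopropoxy member and 22.1 kcal/mol for the propyl member; between the two lies a gap of 1.4 kcal/mol, the propyl member being the lower. Between electronic energy and free energy the two barriers move by +14.0 kcal/mol (the isopropoxy member) and +14.9 kcal/mol (the propyl member); taken as the propyl member's barrier less the isopropoxy member's, the gap is -2.3 kcal/mol in electronic energy and -1.4 kcal/mol in free energy, a move of 0.9 kcal/mol. Among 66 counted pairs that 96 reactions of the class form, barriers move by 15.1 kcal/mol in the median, gaps by 0.5 kcal/mol, each taken without its sign; in eight of ten pairs the gap moves by 1.0 kcal/mol at most; of the 42 pairs whose gap is called in electronic energy, the order in free energy is the same in 38, the reverse in none and too close to call in 4; the count takes in this pair too. Should a further pair of this class come up, take the gap in electronic energy as the estimate of the gap in free energy, usually to within 1.0 kcal/mol; against a gap's 0.5 kcal/mol, a barrier's own median move is 15.1 kcal/mol: twice as much or more; none of these numbers says how accurate the harmonic treatment is. This pair's gap moves by 0.9 kcal/mol, within the allowance of 1.0 kcal/mol; the propyl member has the lower barrier in electronic energy and in free energy alike: the order holds.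

How often such an estimate holds was counted on some computed cases of the class; for further cases it may hold less often.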